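The forecaster's first look fell on the step as drawn, `Fc1cc(F)cc(-c2cc[c:9]([N:7]=[N+:4]=[N-:8])[n:2]c2)c1>>Fc1cc(F)cc(-c2cc[c:9]3[n:7][n:4][n:8][n:2]3c2)c1`. The forecaster pictured the azide on C9 swinging its terminal nitrogen N8 toward the ring nitrogen N2. The step drawn here, read from left to right, is an azide-tetrazole ring closure.

The reactant has a six-membered ring with one nitrogen, and that ring bears a phenyl group with two fluorines. The azide chain N7, N4, N8 is attached at C9, a neighbour of the ring nitrogen N2. The product carries a five-membered ring fused to the six-membered one. The drawing has one new bond, N2-N8, and no bond that breaks.

The forecaster reasoned that the lone pair on N2 would attack N8 while the azide chain bent. The forecaster thought that the availability of N2 would govern the barrier. The forecaster expected the two fluorines to drain a little density from N2 through the ring and so to raise the barrier slightly; it judged that they stood too remote for a strong effect. The forecaster reasoned that N8 would be a good electrophile once the chain had bent. The forecaster argued that forming the new ring would keep the transition state from being pushed toward the product. The forecaster judged that the count from the reactant minimum might include some rotation of the azide chain. The forecaster inferred one figure for the barrier from these points. The forecaster reasoned from the separation of N2 and N8 in the reactant and from their bond in the product, and it inferred one length for N2-N8 at the transition state. The forecaster concluded that the transition state would be central, with the azide already bent.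

The calculation takes over here, beginning with the energy of the whole closure. For the energies, barriers are counted from the minimum at the reactant end of the path; unless something else is named they are given in electronic energy, in the gas phase, at ωB97M-V/def2-TZVP//B3LYP-D3(BJ)/def2-SVP. The path has a single stage. Overall the closure carries a reaction energy in electronic energy between the minima at the two ends of the path at ωB97M-V/def2-TZVP//B3LYP-D3(BJ)/def2-SVP in the gas phase that comes to -3.6 kcal/mol.

The surrounding medium can be taken up next, as a shift on the barrier. Two continuum models were applied to each of two solvents. Going from the gas phase to a conductor-like polarizable continuum model of toluene at B3LYP-D3(BJ)/def2-SVP, in electronic energy, moves the barrier, counted from the reactant at its lowest located minimum, by 0.7 kcal/mol, which counts as about the same. Alongside it, going from the gas phase to the SMD (solvation model based on density) continuum model of toluene at B3LYP-D3(BJ)/def2-SVP, in electronic energy, lowers the barrier, counted from the reactant at its lowest located minimum, by 1.4 kcal/mol. For the second solvent, going from the gas phase to a conductor-like polarizable continuum model of acetonitrile at B3LYP-D3(BJ)/def2-SVP, in electronic energy, lowers the barrier, counted from the reactant at its lowest located minimum, by 1.5 kcal/mol. With the other model, going from the gas phase to the SMD (solvation model based on density) continuum model of acetonitrile at B3LYP-D3(BJ)/def2-SVP, in electronic energy, lowers the barrier, counted from the reactant at its lowest located minimum, by 2.3 kcal/mol.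

The absolute height comes next, across five combinations of functional and basis set. With the saddle point and the minima on both sides kept as optimised at B3LYP-D3(BJ)/def2-SVP, the barrier in electronic energy above the minimum at the reactant end of the path in the gas phase comes to 20.9 kcal/mol at B3LYP-D3(BJ)/def2-SVP, 18.7 kcal/mol at B3LYP/6-31G(d), 18.1 kcal/mol at B3LYP-D3(BJ)/6-31G(d), 22.9 kcal/mol at M06-2X/6-311+G(d,p) and 20.4 kcal/mol at ωB97M-V/def2-TZVP. The blind forecast of 22.0 kcal/mol for the barrier in electronic energy above the minimum at the reactant end of the path at ωB97M-V/def2-TZVP//B3LYP-D3(BJ)/def2-SVP in the gas phase lies 1.6 kcal/mol over the calculated value and counts as a hit.

The geometry of the saddle point is the following question, and the new bond is the place to start. In the closed ring the calculation has N2-N8 at 1.35 Å at the product end of the path. Back along the path stands N2-N8 at 1.97 Å at the transition state. For the length of this bond, the forecast of 1.95 Å for N2-N8 is 0.02 Å shorter than the calculated value and counts as a hit.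

How far the bonding has moved at that point needs a measure of its own. Here, by bond order is meant the Wiberg bond order in the IAO basis, by charge the IAO charge, at B3LYP-D3(BJ)/def2-SVP. The optimised saddle point carries a bond order of 0.46 for N2-N8 at the transition state, along with a bond order of 1.19 for C9-N7 and a bond order of 2.09 for N4-N8. N2-N8 has made 37% of its change in bond order. On the position of the saddle point along the path: the blind forecast that the transition state would be central does not hold: this is an early transition state.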